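The forecaster saw only the structures and the bonds that change; it saw no number from the calculation. The reaction as drawn is `C(C)C(c1cc(cc([c:4]1[O-:9])C(Nc1nn[nH]n1)=O)CC)=O.[CH3:2][Cl:1]>>C(=O)(CC)c1[c:4](c(cc(CC)c1)C(=O)Nc1nn[nH]n1)[O:9][CH3:2].[Cl-:1]`. The substrate is the anion on the left, and the chloromethane is its partner. O9 is the formally charged oxygen on ring carbon C4, and the two ring neighbours of C4 bear a ketone group and an amide group. The amide nitrogen carries a tetrazole ring. C2 is the methyl carbon, bonded to Cl1 in the reactant. O9-C2 forms and C2-Cl1 breaks, and the products are a methyl aryl ether and chloride. The drawing shows a halide displacement at carbon by an aryloxide.

The forecaster reasoned that the charge on O9 would be spread into the ring and onto the ketone and amide groups. It reasoned that the tetrazole ring would draw further density away through the amide. The forecaster judged O9 to be a weak nucleophile, and it thought that attack would cost O9 part of that spreading of charge. It reasoned that the charge would have to stay dispersed over the large anion until late in the step. A barrier above that of plain phenoxide was therefore expected. The forecaster reasoned that the stabilised anion would make the step roughly thermoneutral or mildly favourable. It expected a transition state fairly late in bond breaking, with a stretched C2-Cl1 and a forming O9-C2.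

The origin of both geometries and energies is a neural network potential, OrbMol v2. Counting starts at the complex of the two partners, with gas-phase free energy (1 atm, 298 K, low modes after Grimme), save where noted. The computed step has a barrier that comes to 22.9 kcal/mol. The blind forecast of 25.0 kcal/mol for the barrier came out 2.1 kcal/mol too high. The path was followed from one starting conformer.

GFN2-xTB yielded charges and Wiberg bond orders. The optimised structure has an O9-C2 bond order of 0.48 in the transition state, a C2-Cl1 bond order of 0.39 and a C4-O9 bond order of 1.24. The substrate has given up charge at the saddle point, and the chloromethane has taken up charge at the saddle point.

The product has O9-C2 of length 1.45 Å at the product end of the path. The saddle point shows an O9-C2 length of 1.89 Å at the transition state. The guess of 1.90 Å for O9-C2 proved 0.01 Å too long. The reactant side has C2-Cl1 at 1.80 Å at the path's reactant end, and the saddle point has a C2-Cl1 length of 2.37 Å at the saddle. The guess of 2.25 Å for C2-Cl1 lay 0.12 Å too short. The potential imitates ωB97M-V with def2-TZVPD.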